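Here is the step as drawn: `FC(F)(F)[C:3]1=[N:4][C@H:5](c2cccc(Cl)c2)[CH2:9]1>>FC(F)(F)[C:3](/[N:4]=[CH:5]\c1cccc(Cl)c1)=[CH2:9]`. Start with the left side. The trifluoromethyl group stands on C3, and C3 carries the double bond to N4. C5 carries one hydrogen and a phenyl ring with a chlorine in the meta position. C9 is a plain methylene, joined to both C3 and C5. The starting molecule is a four-membered ring.

As drawn, from left to right, this step is a four-electron ring opening of a 1-azetine.

On the right side of the drawing, C9-C5 breaks and the ring is gone. C9 is now a methylene end on C3, and C9-C3 rises to a double bond. N4-C5 rises to a double bond as well, while C3-N4 drops to a single bond. The aryl ring and the trifluoromethyl group stay on their carbons, now in an open chain.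

This leaves three questions for anyone planning around this ring. How high is the barrier? How far does that figure move from one kind of energy to the next? And where does the open chain end up relative to the ring?

A barrier quoted without its terms is hard to use, so the terms come before the figure. Barriers are counted from the reactant at its lowest located minimum; unless something else is named they are given in electronic energy, in the gas phase, at ωB97M-V/def2-TZVP//B3LYP-D3(BJ)/def2-SVP. On that footing, the ring opening costs a 39.2 kcal/mol barrier in electronic energy above the reactant at its lowest located minimum at ωB97M-V/def2-TZVP//B3LYP-D3(BJ)/def2-SVP in the gas phase.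

Zero-point energy is the vibrational energy that a molecule keeps even at absolute zero. With that term included, the climb stands at a 37.4 kcal/mol barrier in electronic energy with zero-point energy above the reactant at its lowest located minimum at ωB97M-V/def2-TZVP//B3LYP-D3(BJ)/def2-SVP in the gas phase. Going from electronic energy to electronic energy with zero-point energy at B3LYP-D3(BJ)/def2-SVP in the gas phase lowers the barrier, counted from the reactant at its lowest located minimum, by 1.8 kcal/mol.

Enthalpy is the next kind of energy, and here the saddle point comes at a 37.4 kcal/mol barrier in enthalpy above the reactant at its lowest located minimum at ωB97M-V/def2-TZVP//B3LYP-D3(BJ)/def2-SVP in the gas phase. Going from electronic energy to enthalpy at B3LYP-D3(BJ)/def2-SVP in the gas phase lowers the barrier, counted from the reactant at its lowest located minimum, by 1.8 kcal/mol.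

Free energy comes next, with a 38.2 kcal/mol barrier in free energy (harmonic, 1 atm) above the reactant at its lowest located minimum at ωB97M-V/def2-TZVP//B3LYP-D3(BJ)/def2-SVP in the gas phase. Going from electronic energy to free energy (harmonic, 1 atm) at B3LYP-D3(BJ)/def2-SVP in the gas phase moves the barrier, counted from the reactant at its lowest located minimum, by 1.0 kcal/mol, which counts as about the same.

The low modes then get their own treatment, and the figure becomes a 37.8 kcal/mol barrier in free energy (low modes after Grimme, 1 atm) above the reactant at its lowest located minimum at ωB97M-V/def2-TZVP//B3LYP-D3(BJ)/def2-SVP in the gas phase. Going from electronic energy to free energy (low modes after Grimme, 1 atm) at B3LYP-D3(BJ)/def2-SVP in the gas phase lowers the barrier, counted from the reactant at its lowest located minimum, by 1.4 kcal/mol.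

The standard state is the last thing to change. The harmonic treatment then gives a 38.2 kcal/mol barrier in free energy (harmonic, 1 M) above the reactant at its lowest located minimum at ωB97M-V/def2-TZVP//B3LYP-D3(BJ)/def2-SVP in the gas phase, and the Grimme treatment gives a 37.8 kcal/mol barrier in free energy (low modes after Grimme, 1 M) above the reactant at its lowest located minimum at ωB97M-V/def2-TZVP//B3LYP-D3(BJ)/def2-SVP in the gas phase.

Where does the step lead? The step has a -3.1 kcal/mol reaction energy in electronic energy between the minima at the two ends of the path at ωB97M-V/def2-TZVP//B3LYP-D3(BJ)/def2-SVP in the gas phase. It also shows a -9.1 kcal/mol reaction energy in electronic energy between the minima at the two ends of the path at B3LYP-D3(BJ)/def2-SVP in the gas phase.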